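Which bonds have to be made and broken in `C[SiH:1](C)[CH2:3][C:8](c1cc(F)cc(F)c1)=[O:5]>>C[SiH:1](C)[O:5][C:8](c1cc(F)cc(F)c1)=[CH2:3]`? Look for Si1 on both sides and you have the answer: Si1-O5 forms and Si1-C3 breaks. The step drawn here, read from left to right, is a 1,3-shift of a silyl group from carbon to oxygen.

Now let us walk through the molecules, atom by atom. What is the structure on the left? It is a ketone, `C[SiH:1](C)[CH2:3][C:8](=[O:5])c1cc(F)cc(F)c1`. C8 is its carbonyl carbon, and O5 is the oxygen doubly bonded to it. On one side C8 carries a benzene ring, and on the other it carries C3. That ring bears two fluorine atoms, at the two positions meta to its link with C8, and it has no other substituent. C3 is a methylene carbon with two hydrogens, and it stands between C8 and Si1. What sits on the silicon? You find two methyl groups and one hydrogen, and all three are still on Si1 in the structure on the right.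

And what is that structure? It is a silyl enol ether, `[CH2:3]=[C:8]([O:5][SiH:1](C)C)c1cc(F)cc(F)c1`, an isomer of the ketone. O5 now links Si1 to C8, and C3 has become a methylene end, doubly bonded to C8.

What else changes, beyond the two bonds we named? C3-C8 rises to a double bond. C8-O5 drops to a single bond. Now count the neighbours, as you should do with any drawn step. On the left, O5 has one neighbour, C8; on the right, it has two, C8 and Si1. Leaving its hydrogens aside, C3 has two neighbours on the left, Si1 and C8, and one on the right, C8. Where does that leave C8? It keeps the same three neighbours on both sides: C3, O5 and the ring carbon. Si1 keeps its two methyl groups and its hydrogen, and its fourth neighbour changes from C3 to O5. The benzene ring and its two fluorine atoms stay as drawn on both sides, and no hydrogen changes its place.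

A bond's progress is the share made of its change in Wiberg bond order from end to end of the path; the energies, electronic, in the gas phase, at B3LYP-D3(BJ)/def2-SVP, count from the minimum at the reactant end of the path. 31.5 kcal/mol up to the saddle point, -8.0 kcal/mol from end to end of the path. At the saddle point Si1-O5 measures 1.97 Å (bond order 0.42) and Si1-C3 measures 2.27 Å (bond order 0.39). At the saddle point the two forming and breaking bonds have come 55% of their way on the mean; its class, 56 steps computed alike, has a median of 54%, with eight of ten from 52% to 55%: this step lies at the upper edge of that span, within a point of its end. Cut in two at their median reaction energy, -7.7 kcal/mol, these steps stand so: the more downhill half has its saddle points at a median of 54%, the other half at 54%: within a point of each other: in this class the two halves do not part; this step is of the more downhill half. Three classes computed alike, in the order of their median reaction energies, each with that median and with the median of how far the bonds have come at its saddle points: 248 steps of the kind a 1,3-dipolar cycloaddition of a diazo compound to an alkyne: -44.2 kcal/mol, 26%; this step's own class, 56 steps: -7.7 kcal/mol, 54%; 485 steps of the kind a cheletropic loss of sulfur dioxide from a 3-sulfolene to a diene: +1.0 kcal/mol, 54%. On a next step of this step's class allow for 2 points to either side of the class's median: eight of ten or more of its steps lie within that. At the more reliable ωB97M-V/def2-TZVP the median reaction energy for the cheletropic loss of sulfur dioxide from a 3-sulfolene to a diene would be about +14 kcal/mol in place of +1.0 kcal/mol.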